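`C[C:8](=O)/[C:1]([OH:9])=[C:4](\C)N`

Notes on this one, straight from the drawing. C1 and C4 are the two ends of a carbon-carbon double bond. C1 bears the hydroxyl oxygen O9 and an acetyl group, joined through its carbonyl carbon C8; C4 bears a methyl group and an amino group. With the hydroxyl group on one alkene carbon and the amino group on the other, the reactant is an enol at C1 and an enamine at C4, and C8 is a ketone carbon attached to the enol carbon. The step as drawn is `C[C:8](=O)/[C:1]([OH:9])=[C:4](\C)N>>[H]/[O+:9]=[C-:1]\[C:4](C)(N)[C:8](C)=O`. A carbon-carbon bond forms, a carbon-carbon bond breaks, a carbon-oxygen single bond becomes a double bond and a carbon-carbon double bond becomes a single bond: this pattern the step shares with the other members of its class, steps that start from one molecule, all from a public data set, all recomputed alike. In the steps of one class the same bonds change and the same ones share an atom; the members have at most 10 non-hydrogen atoms. C8-C4 forms and C1-C8 breaks, which moves the acetyl group from C1 to its neighbour C4. At the saddle point C1, C4 and C8 form a three-membered ring, and O9 lies outside it. C1-C4 drops to a single bond and C1-O9 rises to a double bond. New in the product: C4 is a saturated carbon bearing the methyl, amino and acetyl groups plus C1. C1 has only two neighbours, C4 and O9, and is drawn with a formal negative charge, while O9 is drawn with a formal positive charge and carries the hydrogen. Counted from the minimum at the reactant end of the path: electronic energies, gas phase, geometries from B3LYP-D3(BJ)/def2-SVP throughout. From M06-2X/def2-TZVP to ωB97M-V/def2-TZVP this step's barrier goes from 68.4 kcal/mol to 67.0 kcal/mol: by -1.4 kcal/mol. Of its class 73 steps are computed alike: for them that move has a median of -1.0 kcal/mol, and eight of ten lie between -1.7 kcal/mol and 0.0 kcal/mol: this step lies inside that span. Take the barrier at M06-2X/def2-TZVP of a next step computed alike and add the median of its class; the barrier at ωB97M-V/def2-TZVP should lie within 1.0 kcal/mol of that: the sum lay that near in eight of ten or more of the steps counted. Left as it stands, this step's 68.4 kcal/mol at M06-2X/def2-TZVP lies 1.4 kcal/mol from its barrier at ωB97M-V/def2-TZVP; with the median added the sum reads 67.4 kcal/mol and misses by 0.4 kcal/mol: within the allowance. This step is itself among the 73 steps counted.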